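Question: for the rearrangement `C[CH2:4][C:8](=[O:6])[C:3](N)=[C:2]=N>>[H]/N=[C:2](/[C:3](N)=[C:8]=[O:6])[CH2:4]C`, describe the step from its structures and state how high its barrier is at each level applied to the optimised saddle point and minima.

Answer. In the reactant `C[CH2:4][C:8](=[O:6])[C:3](N)=[C:2]=N` the carbonyl carbon C8 carries three things: the oxygen O6, the methylene carbon C4 of an ethyl group, and the carbon C3. C3 bears an amino group and is joined by a double bond to C2, which in turn is joined by a double bond to a terminal nitrogen with one hydrogen. C2 has only two neighbours as drawn, C3 and that nitrogen.

In the product `[H]/N=[C:2](/[C:3](N)=[C:8]=[O:6])[CH2:4]C` the ethyl group is attached to C2. The bond C4-C2 forms and the bond C4-C8 breaks, so the ethyl group moves from one end of the chain C8, C3, C2 to the other end. The drawn structures show what accompanies this. C8-C3 rises to a double bond, and C3-C2 drops to a single bond. The cumulated pair of double bonds, which stood at C2 in the reactant, now stands at C8, while C2 keeps its double bond to nitrogen. At the saddle point four of the five labelled atoms form a ring, and C8-O6 lies outside that ring.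

The migrating carbon has to give up one partner and take another within the same step. How high is the barrier for that, and how does the number depend on the level at which the energy is evaluated? For the convention, the level is B3LYP-D3(BJ)/def2-SVP in the gas phase and the energies are given in electronic energy, unless something else is named; a barrier is counted from the minimum at the reactant end of the path.

On the optimised geometries, the barrier in electronic energy above the minimum at the reactant end of the path in the gas phase, always with the saddle point and the minima on both sides as optimised at B3LYP-D3(BJ)/def2-SVP, comes to 55.0 kcal/mol at B3LYP-D3(BJ)/def2-SVP, 55.3 kcal/mol at B3LYP/def2-SVP and 57.8 kcal/mol at ωB97M-V/def2-TZVP.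

The two levels that share a basis set differ in the dispersion term alone, and at B3LYP-D3(BJ)/def2-SVP, in electronic energy, the D3(BJ) dispersion term moves the barrier, counted from the minimum at the reactant end of the path, by 0.3 kcal/mol, which counts as about the same.

For the third level, going from B3LYP-D3(BJ)/def2-SVP to ωB97M-V/def2-TZVP//B3LYP-D3(BJ)/def2-SVP, in electronic energy in the gas phase, raises the barrier, counted from the minimum at the reactant end of the path, by 2.8 kcal/mol.

What lies at the product end of the path? The geometry's own level yields a reaction energy in electronic energy between the minima at the two ends of the path at B3LYP-D3(BJ)/def2-SVP in the gas phase that comes to -1.3 kcal/mol.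

With the dispersion term left out, the single points give a reaction energy in electronic energy between the minima at the two ends of the path at B3LYP/def2-SVP//B3LYP-D3(BJ)/def2-SVP in the gas phase that comes to -1.1 kcal/mol.

The remaining single points lead to a reaction energy in electronic energy between the minima at the two ends of the path at ωB97M-V/def2-TZVP//B3LYP-D3(BJ)/def2-SVP in the gas phase that comes to -3.0 kcal/mol.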